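`F[C:8]([CH:4]=[CH2:5])=[CH2:1].O=C/[CH:3]=[CH:2]/C(F)(F)F`

Both reactions start from the same diene, `[CH2:5]=[CH:4][C:8](=[CH2:1])F`, which carries a fluorine on C8, and each dienophile carries an aldehyde group on C3. The one change sits on C2, the neighbouring alkene carbon: `O=C/[CH:3]=[CH:2]/C(F)(F)F` has a trifluoromethyl group there and `CO/[CH:2]=[CH:3]/C=O` a methoxy group. C2 is itself a reacting atom: C5-C2 forms there, and C1-C3 forms at its neighbour C3.

The forecaster reasoned that the methoxy oxygen would donate its lone pair through the alkene toward the aldehyde. It reasoned that C2 would then be left much less electron-poor, and that the diene would find a poorer orbital match. The trifluoromethyl group was thought to pull electron density inductively from C2 and reinforce the aldehyde. The forecaster concluded that the trifluoromethyl member should have the lower barrier, and that a definite gap should separate the two members.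

Barriers are counted from the separated molecules; unless something else is named they are given in electronic energy, in the gas phase, at ωB97M-V/def2-TZVP//B3LYP-D3(BJ)/def2-SVP. The blind forecast that the trifluoromethyl member would have the lower barrier holds: the barrier in electronic energy above the separated molecules at ωB97M-V/def2-TZVP//B3LYP-D3(BJ)/def2-SVP in the gas phase for the methoxy member, 24.9 kcal/mol, is higher than that for the trifluoromethyl member, 14.9 kcal/mol. On the size of the gap, the blind forecast of 5.0 kcal/mol for the gap by which the trifluoromethyl member would lie below the other, both barriers taken in electronic energy above the separated molecules at ωB97M-V/def2-TZVP//B3LYP-D3(BJ)/def2-SVP in the gas phase, came out 5.0 kcal/mol too small. Set side by side in the calculation, the barrier in electronic energy above the separated molecules at ωB97M-V/def2-TZVP//B3LYP-D3(BJ)/def2-SVP in the gas phase of the methoxy member lies 10.0 kcal/mol above that of the trifluoromethyl member.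

Turning to the transition states, by bond order is meant the Wiberg bond order in the IAO basis, at B3LYP-D3(BJ)/def2-SVP. The natural bond to examine is C5-C2, which forms on the carbon bearing the changed group. The share of its change in bond order that C5-C2 has made at the transition state of the trifluoromethyl member, 41%, and that at the transition state of the methoxy member, 45%, are about the same. The other forming bond, C1-C3, joins the methylene end C1 of the diene to C3, the carbon bearing the aldehyde group. The share of its change in bond order that C1-C3 has made at the transition state of the trifluoromethyl member, 25%, is smaller than that at the transition state of the methoxy member, 31%. The two forming bonds have made 33% of their change in bond order on average at the transition state of the trifluoromethyl member, while the two forming bonds have made 38% of their change in bond order on average at the transition state of the methoxy member. The transition state is early in both members. The next question is how evenly the two forming bonds change. The synchronicity at the transition state of the trifluoromethyl member, 0.75, is smaller than that at the transition state of the methoxy member, 0.81.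

In the products `O=C[C@H:3]1[CH2:1][C:8](F)=[CH:4][CH2:5][C@@H:2]1C(F)(F)F` and `CO[C@@H:2]1[CH2:5][CH:4]=[C:8](F)[CH2:1][C@H:3]1C=O`, C4-C8 rises to a double bond in a ring of six atoms, and C5-C4, C8-C1 and C2-C3 drop to single bonds. At the end of the step, the reaction energy in electronic energy between the separate, relaxed molecules of the two sides at ωB97M-V/def2-TZVP//B3LYP-D3(BJ)/def2-SVP in the gas phase for the trifluoromethyl member, -49.4 kcal/mol, is lower than that for the methoxy member, -38.0 kcal/mol. For comparison, the barrier in electronic energy above the separated molecules at B3LYP-D3(BJ)/def2-SVP in the gas phase for the methoxy member, 18.4 kcal/mol, is higher than that for the trifluoromethyl member, 7.5 kcal/mol.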